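In `C[C@:6]12[CH:9]=[CH:1][C@H:3]([CH2:2][CH2:7]1)[C:10](C#N)=[C:4]2C#N>>C[c:6]1[cH:9][cH:1][cH:3][c:10](C#N)[c:4]1C#N.[CH2:2]=[CH2:7]`, what becomes of C6-C7 and C3-C2, and what stands on each side of the step?

As drawn, from left to right, this step is a retro-Diels-Alder loss of an alkene from a bicyclooctadiene to an arene.

Take the left side. The bicyclooctadiene `C[C@:6]12[CH:9]=[CH:1][C@H:3]([CH2:2][CH2:7]1)[C:10](C#N)=[C:4]2C#N` is a cage with C6 and C3 as its bridgeheads, and three two-carbon bridges run between them: one through C9 and C1, one through C4 and C10, one through C7 and C2. C9-C1 and C10-C4 are drawn double. C6 carries a methyl group and C3 a hydrogen. C4 and C10 each carry a cyano group, and C2 and C7 are methylene carbons.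

On the right side stand two separate molecules. C6-C7 and C3-C2 are gone, which parts the bridge of C2 and C7 from the rest of the cage. That pair is the alkene `[CH2:2]=[CH2:7]`, in which C2-C7 rises to a double bond. No bond forms between atoms that were apart on the left. The six carbons C6, C9, C1, C3, C10 and C4 make up the ring of the arene `C[c:6]1[cH:9][cH:1][cH:3][c:10](C#N)[c:4]1C#N`. In that ring, C6-C9, C6-C4, C1-C3 and C3-C10 gain double-bond character, and C9-C1 and C10-C4 are ring bonds of the arene.

Only the level of the energy changes: the geometries are those of B3LYP-D3(BJ)/def2-SVP; the comparison is of electronic energies in the gas phase; reaction energies are differences between the separate, relaxed molecules of the two sides.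

This step's reaction energy is -6.9 kcal/mol at B3LYP/def2-SVP and 1.1 kcal/mol at B3LYP-D3(BJ)/def2-SVP; that is a shift of +8.0 kcal/mol; so the reaction energy changes sign with the level.

Within the class, over 149 counted steps, shifts run from +7.2 kcal/mol to +9.4 kcal/mol in eight cases of ten, with a median of +8.0 kcal/mol; this step is among those counted and lies inside that span.

On a further step of the class, add 8.0 kcal/mol to the value at B3LYP/def2-SVP, and the result estimates its reaction energy at B3LYP-D3(BJ)/def2-SVP, allowing 1.4 kcal/mol, as far as that span reaches from the median; it is the shift's spread that the margin measures: how near either level comes to the true value is another matter.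

On this step -6.9 kcal/mol plus 8.0 kcal/mol gives 1.1 kcal/mol, which is the value computed at B3LYP-D3(BJ)/def2-SVP to the tenth.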